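Start with the drawing and the groups on its reacting atoms: `[CH:7]#[N+:9][S-:1].CC[C:4]#[C:2]C(=O)OC>>CC[c:4]1[s:1][n:9][cH:7][c:2]1C(=O)OC`. The step drawn here, read from left to right, is a 1,3-dipolar cycloaddition of a nitrile sulfide to an alkyne. What do you see on the left? The nitrile sulfide is a chain of three heavy atoms: C7 carries one hydrogen and a triple bond to N9, N9 carries a positive formal charge, and S1 at the other end carries a negative one. The alkyne has its triple bond between C2 and C4. Which groups flank that triple bond? C2 bears a methyl ester group, joined through its carbonyl carbon, and C4 bears an ethyl group, joined through its methylene carbon. And on the right? The product is one five-membered ring of sulfur, nitrogen and three carbons, it carries no formal charges, and the ester and ethyl groups stand on neighbouring ring carbons. Which bonds are new? C7-C2 forms, joining the carbon end of the nitrile sulfide to the alkyne, and S1-C4 forms, joining the sulfur end to the alkyne. Which bonds are gone? Both triple bonds are gone from the drawing: C7 and N9 stay neighbours in the ring, and so do C2 and C4.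

Each reaction energy is taken between the separate, relaxed molecules of the two sides; all energies are electronic energies in the gas phase; the two levels differ in how the energy is computed, not in the structures: the geometries are those of B3LYP-D3(BJ)/def2-SVP. The reaction energy of this step is -88.9 kcal/mol at M06-2X/def2-TZVP, -94.6 kcal/mol at ωB97M-V/def2-TZVP; the shift is -5.7 kcal/mol. Within the class, over 396 counted steps, the shift has a median of -6.8 kcal/mol, eight of ten from -7.8 kcal/mol to -5.9 kcal/mol; among those counted, this step lies over that span. For a further step in this class, its reaction energy at M06-2X/def2-TZVP less 6.8 kcal/mol stands for the one at ωB97M-V/def2-TZVP, allowing 1.0 kcal/mol, that span's farthest reach from its median; that margin is on the change of level alone. Applied to this step, the rule turns -88.9 kcal/mol into -95.7 kcal/mol (less 6.8 kcal/mol), against -94.6 kcal/mol at ωB97M-V/def2-TZVP, a gap of 1.1 kcal/mol, outside the margin.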